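In `CC(C(C)C)=[C:9]=[O:5]` a methyl and an isopropyl group sit on the end carbon next to C9, and C9 carries O5; in `C[C:1](F)=[C:3]=O` a methyl group and a fluorine sit on C1 itself, and C3 is its neighbour. Drawn in full, the step is `CC(C(C)C)=[C:9]=[O:5].C[C:1](F)=[C:3]=O>>C/C(C(C)C)=[C:9]1/[O:5][C:3](=O)[C@:1]1(C)F`. The step drawn here, read from left to right, is a [2+2] cycloaddition of two ketenes to a 4-alkylidene beta-lactone (the diketene type). C9 and C3 are the central ketene carbons. Each has a double bond on either side: C9 to O5 and to the carbon with the methyl and isopropyl groups, C3 to C1 and to its own oxygen. The right side holds a single molecule, `C/C(=[C:9]1/[O:5][C:3](=O)[C@:1]1(C)F)C(C)C`, with a four-membered ring. Two bonds form. C1-C9 is a new bond, from the fluorine-bearing carbon of one ketene to the central carbon of the other. C3-O5 is a new bond as well, from the central carbon of the fluorinated ketene to the oxygen of the other. C1-C3 drops to a single bond, and C9-O5 drops to a single bond. In the product, C3 is the carbonyl carbon of the lactone, O5 is the ring oxygen, and C9 carries the double bond out of the ring. C1 has four different groups on it, methyl, fluorine, C3 and C9, and is drawn with one definite configuration. The comparison is of electronic energies in the gas phase; reaction energies are differences between the separate, relaxed molecules of the two sides; both levels are run on one set of geometries, from B3LYP-D3(BJ)/def2-SVP. For this step the calculation gives a reaction energy of -43.6 kcal/mol at B3LYP-D3(BJ)/def2-SVP and of -37.4 kcal/mol at B3LYP-D3(BJ)/def2-TZVP; the shift is +6.2 kcal/mol. Over 134 counted steps of this class, the median shift is +6.4 kcal/mol, with eight of ten between +5.9 kcal/mol and +7.2 kcal/mol; this step, not one of those counted, lies inside that span. With a further step of this class in hand, its reaction energy at B3LYP-D3(BJ)/def2-SVP plus 6.4 kcal/mol stands for the one at B3LYP-D3(BJ)/def2-TZVP; 0.8 kcal/mol is the margin (how far that span reaches from its median); what the margin covers is the shift's spread among the counted steps, not the error of either level. For this step the rule yields -43.6 kcal/mol plus 6.4 kcal/mol, that is -37.2 kcal/mol, where B3LYP-D3(BJ)/def2-TZVP gives -37.4 kcal/mol, 0.2 kcal/mol away, inside the margin. For steps of this kind the more reliable ωB97M-V/def2-TZVP puts the reaction energy about 7 kcal/mol lower than B3LYP-D3(BJ)/def2-TZVP does, which would make it about -44 kcal/mol for this step.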